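`C1C[C:6](=[O+:8][O-:2])C1.[NH3:4]`

Which bonds are new and which are gone when a cyclic carbonyl oxide meets ammonia? C6 in `C1C[C:6](=[O+:8][O-:2])C1` is flanked by two ring methylene groups and double-bonded to O8, which bears a positive formal charge and is bonded to O2, which bears a negative one; N4 in ammonia, `[NH3:4]`, bears H4 and two other hydrogens. The ring of the carbonyl oxide has four carbon atoms. The one product is `C1C[C:6]([O:8][OH:2])([NH2:4])C1`, a hydroperoxide. As drawn, from left to right, this step is an addition of an N-H bond across a carbonyl oxide. On the product side, C6-N4 and O2-H4 are new bonds and N4-H4 is gone: H4 passes from N4 to O2. C6-O8 drops to a single bond. C6 now bears four single bonds, to its two ring neighbours, to O8 and to the amino group built on N4. O2 is the hydroxyl end of the peroxide unit. The formal charges on O8 and O2 are absent from the product, which is neutral. The energies are electronic, in the gas phase; both levels are run on one set of geometries, from B3LYP-D3(BJ)/def2-SVP; reaction energies are differences between the separate, relaxed molecules of the two sides. This step's reaction energy reads -48.8 kcal/mol at B3LYP-D3(BJ)/def2-SVP and -40.0 kcal/mol at B3LYP-D3(BJ)/def2-TZVP; the shift is +8.8 kcal/mol. In this class, with 41 steps counted, the shift has a median of +8.1 kcal/mol, eight of ten from +7.1 kcal/mol to +9.2 kcal/mol; among those counted, this step lies inside that span. As to a further step of the class, the estimate of the reaction energy at B3LYP-D3(BJ)/def2-TZVP is the value at B3LYP-D3(BJ)/def2-SVP plus 8.1 kcal/mol, usually to within 1.1 kcal/mol, as far as that span reaches from the median; it is the shift's spread that the margin measures: how near either level comes to the true value is another matter. Worked on this step, -48.8 kcal/mol plus 8.1 kcal/mol makes -40.7 kcal/mol; at B3LYP-D3(BJ)/def2-TZVP the calculation gives -40.0 kcal/mol; the difference, 0.7 kcal/mol, is inside the margin; the rule aside, 8.8 kcal/mol separates the value at B3LYP-D3(BJ)/def2-SVP from the value at B3LYP-D3(BJ)/def2-TZVP.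

How often such an estimate holds was counted on some computed cases of the class; for further cases it may hold less often.

With the geometries unchanged, a better level, ωB97M-V/def2-TZVP, gives this step a reaction energy of -47.4 kcal/mol.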